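Read the reactant `[H]/N=[CH:1]/[CH:7](C)/[CH:8]=[N:4]/[H]` from its middle carbon. C7 is a saturated carbon that bears a methyl group, a hydrogen and two imine arms. One arm begins at C1, a carbon doubly bonded to its own nitrogen. The other arm is C8, doubly bonded to N4. In the product `[H]/N=[CH:1]/[NH:4]/[CH:8]=[CH:7]\C` the C1 arm sits on N4, and the methyl group stands on a carbon-carbon double bond.

Setting the two drawings side by side gives the list of changes. C7-C1 breaks. C1-N4 forms. C7-C8 rises to a double bond, and C8-N4 drops to a single bond. The four atoms C1, C7, C8 and N4 make up a ring of four at the saddle point.

The forecaster reasoned that a shift through four centres is costly in geometry and poor in orbital overlap between the migrating carbon and both ends. It thought the methyl group and the imine on the migrating carbon would help only slightly, so the barrier should stay very large. The forecaster judged the product to be the more stable side, so the barrier should be eased somewhat. It expected both partial bonds to be long. The forecaster argued that departure from the saturated carbon should be well advanced before the bond to nitrogen has substantially formed, so the breaking bond should be the further along of the two.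

The energies are electronic energies at B3LYP-D3/TZVP in the gas phase, each side as the set optimised it: the energies and the saddle point come from the RGD1 data set, which assigned the saddle point to this reaction with a trained classifier and reports no path followed from it at a DFT level. Ours are the bond orders (Wiberg, IAO basis) and the IAO charges, at B3LYP-D3(BJ)/def2-SVP on the set's geometries.

How long are the two partial bonds in the four-membered ring? The calculation gives 1.60 Å for C1-N4 and 1.83 Å for C7-C1 at the transition state. On the forming bond: the forecast of 2.05 Å for C1-N4 is 0.45 Å longer than the calculated value. On the breaking bond: the forecast of 2.10 Å for C7-C1 is 0.27 Å longer than the calculated value.

How far has each come in bond order? The calculation finds that C1-N4 stands at 63% of its change in bond order, and C7-C1 stands at 37% of its change in bond order. On the two changing bonds: the blind forecast that C7-C1 would be further along than C1-N4 at the transition state does not hold: at the transition state, C1-N4 is further along than C7-C1. On the position of the saddle point, the two forming and breaking bonds have made 50% of their change in bond order on average at the transition state, and the transition state is central.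

How high is the climb? The calculation gives a barrier above the reactant that comes to 58.8 kcal/mol. On that height: the blind forecast of 48.0 kcal/mol for the barrier lies 10.8 kcal/mol under the calculated value. For the two sides the calculation gives a -8.1 kcal/mol reaction energy. For the way back it gives a 66.9 kcal/mol reverse barrier above the product.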